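`C[N+:8](C)([CH2:6][C:7](N1CCCC1)=[CH2:9])[O-:4]`

Start at N8, you will see that it carries two methyl groups, the oxygen O4 and the methylene carbon C6. What does O4 bear? Only N8 and a formal negative charge, and the formal positive charge stands on N8. Now go one atom along from C6 to C7: this carbon bears the nitrogen of a five-membered pyrrolidine ring and a double bond to the terminal methylene carbon C9. The three carbons C6, C7 and C9 form a chain, with N8 on one end and C9 free on the other. Here is the reaction as drawn: `C[N+:8](C)([CH2:6][C:7](N1CCCC1)=[CH2:9])[O-:4]>>C[N:8](C)[O:4][CH2:9][C:7](N1CCCC1)=[CH2:6]`. The step drawn here, read from left to right, is a [2,3]-Meisenheimer rearrangement of an allylic amine oxide. Which bonds change? C9-O4 forms, and C6-N8 breaks. In the chain, C7-C6 rises to a double bond and C9-C7 drops to a single bond. What is new in the product, `[CH2:6]=[C:7]([CH2:9][O:4][N:8](C)C)N1CCCC1`? Oxygen O4 now bridges N8 and C9, neither of these two atoms carries a formal charge, and C6 is the terminal methylene carbon.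

Barriers from the reactant at its lowest located minimum, in electronic energy, in the gas phase, on geometries optimised at B3LYP-D3(BJ)/def2-SVP. This step's barrier is 16.4 kcal/mol at B3LYP-D3(BJ)/def2-SVP and 18.5 kcal/mol at B3LYP-D3(BJ)/def2-TZVP: it moves by +2.1 kcal/mol. In its class 91 steps are computed alike, median move +2.3 kcal/mol; between +0.9 kcal/mol and +3.3 kcal/mol fall eight of ten moves: this step lies inside that span. The barrier at B3LYP-D3(BJ)/def2-TZVP of a next step computed alike is estimated by its barrier at B3LYP-D3(BJ)/def2-SVP with the class's median added, give or take 1.4 kcal/mol: eight of ten or more of the steps counted came within the allowance. Left as it stands, this step's 16.4 kcal/mol at B3LYP-D3(BJ)/def2-SVP lies 2.1 kcal/mol from its barrier at B3LYP-D3(BJ)/def2-TZVP; the sum with the median, 18.7 kcal/mol, is 0.2 kcal/mol off, within the allowance. This step is itself among the 91 steps counted. This step's barrier is better taken from ωB97M-V/def2-TZVP, which on the same geometries gives 27.7 kcal/mol.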